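`O=[C:9]1[C@@H:3]2[CH:2]=[CH:7][C@H:4]([O:8]1)[CH:11]=[C:1]2c1ncco1`

Which bonds have to be made and which broken, and where do C3-C9 and C4-O8 come in? Read them off the drawing: `O=[C:9]1[C@@H:3]2[CH:2]=[CH:7][C@H:4]([O:8]1)[CH:11]=[C:1]2c1ncco1>>O=[C:9]=[O:8].c1coc(-[c:1]2[cH:3][cH:2][cH:7][cH:4][cH:11]2)n1`. The step drawn here, read from left to right, is a retro-Diels-Alder loss of carbon dioxide from the bicyclic adduct of a 2-pyrone and an alkyne.

What is the reactant? The molecule `O=[C:9]1[O:8][C@H:4]2[CH:7]=[CH:2][C@@H:3]1[C:1](c1ncco1)=[CH:11]2` is a bicycle with bridgeheads C3 and C4, each bearing one hydrogen. Three bridges of two atoms join them: C2-C7, drawn double; C1-C11, also drawn double; and the lactone bridge, in which C9 carries the carbonyl oxygen, is bonded to C3, and reaches C4 through the ring oxygen O8. An oxazole ring sits on C1 through the carbon between its nitrogen and its oxygen. C1 is bonded to C3, and C11 to C4.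

What is lost? C3-C9 breaks and C4-O8 breaks, and you will find no pair of atoms newly joined. What do you get on the right? Two molecules. C9, O8 and the carbonyl oxygen make up carbon dioxide, `O=[C:9]=[O:8]`, in which O8-C9 rises to a double bond. C1, C3, C2, C7, C4 and C11 make up the benzene ring of `[cH:7]1[cH:2][cH:3][c:1](-c2ncco2)[cH:11][cH:4]1`, with the oxazole on C1. There C3-C2, C3-C1, C7-C4 and C4-C11, single in the reactant, gain double-bond character.

The energies are electronic, in the gas phase; one set of geometries, optimised at B3LYP-D3(BJ)/def2-SVP, serves both levels; a reaction energy is the difference between the separate, relaxed molecules of the two sides. This step's reaction energy is -46.9 kcal/mol at M06-2X/def2-TZVP and -44.6 kcal/mol at ωB97M-V/def2-TZVP: the reaction energy shifts by +2.3 kcal/mol. Among the 367 steps counted for this class, the shift has its median at +2.7 kcal/mol; +2.4 kcal/mol to +3.2 kcal/mol holds eight of ten; this step, one of those counted, lies under that span. With a further step of this class in hand, the estimate of the reaction energy at ωB97M-V/def2-TZVP is the value at M06-2X/def2-TZVP plus 2.7 kcal/mol, with a margin of 0.5 kcal/mol, that span's farthest reach from its median; the margin tells how well the one level can stand in for the other in this class, not how accurate either is. For this step the rule yields -46.9 kcal/mol plus 2.7 kcal/mol, that is -44.2 kcal/mol; at ωB97M-V/def2-TZVP the calculation gives -44.6 kcal/mol; the difference, 0.4 kcal/mol, is inside the margin; a step beyond the span's end nearer the median can still lie inside the margin, which is the span's longer side.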